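Start with the groups around the reacting atoms. In `N[C:9](O)=[O:8]`, C9 carries an amino group and a hydroxyl group and is doubly bonded to O8. In `C[CH:6]=[CH2:5]`, C6 carries the methyl group and C5 is the methylene end of the double bond.

Which bonds have to change to reach `C[CH:6]1[O:8][C:9](N)(O)[CH2:5]1`? C5-C9 forms and C6-O8 forms. C6-C5 drops to a single bond, and C9-O8 drops to a single bond. The product as drawn holds a ring of one oxygen and three carbons, and the amino and hydroxyl groups stay on C9.

What shape does the saddle point take? The reacting atoms C5, C6, O8 and C9 form a ring of four atoms there. This structure and the minima on both sides of it were optimised at B3LYP-D3(BJ)/def2-SVP; each other level enters as a single point on those geometries.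

How is an energy to be read in what comes next? The convention is this: unless something else is named, an energy here is an electronic energy at B3LYP-D3(BJ)/def2-SVP in the gas phase, and a barrier is counted from the separated molecules.

How high is the barrier at the level of the geometries? The calculation finds a 59.3 kcal/mol barrier in electronic energy above the separated molecules at B3LYP-D3(BJ)/def2-SVP in the gas phase.

What does the same functional and basis set give once the dispersion term is left out? The answer is a 64.4 kcal/mol barrier in electronic energy above the separated molecules at B3LYP/def2-SVP//B3LYP-D3(BJ)/def2-SVP in the gas phase.

What do the two remaining levels give? One single point yields a 63.1 kcal/mol barrier in electronic energy above the separated molecules at M06-2X/def2-TZVP//B3LYP-D3(BJ)/def2-SVP in the gas phase. The other comes out as a 61.5 kcal/mol barrier in electronic energy above the separated molecules at ωB97M-V/def2-TZVP//B3LYP-D3(BJ)/def2-SVP in the gas phase.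

How large is the part of the dispersion term? Computed on these structures, at B3LYP-D3(BJ)/def2-SVP, in electronic energy, the D3(BJ) dispersion term lowers the barrier, counted from the separated molecules, by 5.1 kcal/mol.

How large are the shifts against the level of the geometries, and which way do they go? For the one, in electronic energy in the gas phase, the change from B3LYP-D3(BJ)/def2-SVP to M06-2X/def2-TZVP//B3LYP-D3(BJ)/def2-SVP raises the barrier, counted from the separated molecules, by 3.8 kcal/mol. For the other, in electronic energy in the gas phase, the change from B3LYP-D3(BJ)/def2-SVP to ωB97M-V/def2-TZVP//B3LYP-D3(BJ)/def2-SVP raises the barrier, counted from the separated molecules, by 2.2 kcal/mol.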